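The question is how high the barrier stands for the reaction `C[CH:7]=[N+:8]=[N-:1].CS[C:2]#[C:3]C>>CS[C:2]1=[C:3](C)[C@@H:7](C)[N:8]=[N:1]1` and its three relatives with another group on C2, and which other quantity changes from member to member along with it.

Two bonds have to be made, C7-C3 and N1-C2, and no bond has to be broken outright. The reacting atoms form a ring of five atoms at the transition state, running C7, N8, N1, C2, C3 and back to C7. C7-N8 drops to a single bond, and C3-C2, a triple bond in the reactant, stands as a double bond in the ring.

All four members share the reactant `C[CH:7]=[N+:8]=[N-:1]`, in which C7 bears a methyl group and N1 is the terminal nitrogen. In the other reactant, C3 bears a methyl group in every member. The group that varies sits on C2, the atom that bonds to N1. In the methylthio member, `C[C:3]#[C:2]SC`, sulfur is bonded directly to C2. In the methoxymethyl member, `C[C:3]#[C:2]COC`, and the hydroxymethyl member, `C[C:3]#[C:2]CO`, a methylene carbon stands on C2 and bears an oxygen atom. In the trifluoromethyl member, `C[C:3]#[C:2]C(F)(F)F`, the carbon on C2 bears three fluorine atoms. Three members therefore attach their group to C2 through carbon and one through sulfur, and two of the three carry oxygen on that carbon.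

How high is the climb for each group? What follows is electronic energy at ωB97M-V/def2-TZVP on geometries from B3LYP-D3(BJ)/def2-SVP in the gas phase, with each barrier counted from the separated molecules, wherever nothing else is named. In rising order of the barrier in electronic energy above the separated molecules at ωB97M-V/def2-TZVP//B3LYP-D3(BJ)/def2-SVP in the gas phase: the trifluoromethyl member, 12.4 kcal/mol; the methylthio member, 14.4 kcal/mol, and the hydroxymethyl member, 15.2 kcal/mol, and the methoxymethyl member, 15.2 kcal/mol, about the same. The four values cover a range of 2.8 kcal/mol between the lowest and the highest value of the barrier in electronic energy above the separated molecules at ωB97M-V/def2-TZVP//B3LYP-D3(BJ)/def2-SVP in the gas phase in the series.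

What do the saddle points look like? Bond orders are Wiberg bond orders in the IAO basis and charges are IAO charges, at B3LYP-D3(BJ)/def2-SVP. As to the position on the path, the transition state is early in all four members.

Which distances change from member to member? Take N1-C2, the new bond on the atom with the varied group. In rising order of the length of N1-C2 at the transition state: the trifluoromethyl member, 2.33 Å, and the methoxymethyl member, 2.34 Å, about the same; the hydroxymethyl member, 2.38 Å, and the methylthio member, 2.40 Å, about the same. At C7-C3 the optimised structures have C7-C3 at 2.23 Å at the transition state of the methylthio member and C7-C3 at 2.26 Å at the transition state of the methoxymethyl member. Alongside these stand C7-C3 at 2.29 Å at the transition state of the trifluoromethyl member and C7-C3 at 2.25 Å at the transition state of the hydroxymethyl member.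

What of the charges on the two carbon atoms of the former triple bond? In rising order of the charge on C2 at the transition state: the methylthio member, -0.27 e; the trifluoromethyl member, -0.17 e; the methoxymethyl member, -0.11 e, and the hydroxymethyl member, -0.10 e, about the same. The calculation has C3 with a charge of -0.10 e at the transition state of the methylthio member and C3 with a charge of -0.08 e at the transition state of the methoxymethyl member. Beside them stand C3 with a charge of -0.02 e at the transition state of the trifluoromethyl member and C3 with a charge of -0.08 e at the transition state of the hydroxymethyl member.

Does the reaction energy move with the group as well? The closed ring lies at a reaction energy of -58.5 kcal/mol in electronic energy between the separate, relaxed molecules of the two sides at ωB97M-V/def2-TZVP//B3LYP-D3(BJ)/def2-SVP in the gas phase for the methylthio member. Next comes a reaction energy of -58.9 kcal/mol in electronic energy between the separate, relaxed molecules of the two sides at ωB97M-V/def2-TZVP//B3LYP-D3(BJ)/def2-SVP in the gas phase for the methoxymethyl member. Then stands a reaction energy of -60.2 kcal/mol in electronic energy between the separate, relaxed molecules of the two sides at ωB97M-V/def2-TZVP//B3LYP-D3(BJ)/def2-SVP in the gas phase for the trifluoromethyl member. Beside these the calculation places a reaction energy of -59.7 kcal/mol in electronic energy between the separate, relaxed molecules of the two sides at ωB97M-V/def2-TZVP//B3LYP-D3(BJ)/def2-SVP in the gas phase for the hydroxymethyl member.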